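`C[c:2]1[n:7][n:4][n:5](-c2cccc(-c3ccc(Br)cc3)c2)[n:3]1`

A methyl group sits on C2 and a substituted phenyl ring sits on N5 in the tetrazole on the left of `C[c:2]1[n:7][n:4][n:5](-c2cccc(-c3ccc(Br)cc3)c2)[n:3]1>>C[C:2]#[N+:3][N-:5]c1cccc(-c2ccc(Br)cc2)c1.[N:7]#[N:4]`. As drawn, from left to right, this step is a loss of dinitrogen from a 2,5-disubstituted tetrazole to a nitrile imine. The reactant is a five-membered ring of one carbon and four nitrogens, and the ring runs C2, N7, N4, N5, N3 and back to C2. Of these ring atoms, C2 and N5 alone bear substituents, while N7, N4 and N3 carry no group. Written with localised bonds, the ring has double bonds between C2 and N3 and between N4 and N7, and N5 is joined to its two ring neighbours by single bonds. The phenyl ring on N5 carries a second phenyl ring at its meta position, and that second ring has a bromine atom para to the bond between the two rings. The methyl group and this biaryl group stay unchanged as drawn. Two ring bonds break in this step: C2-N7 and N5-N4. These two breaks lie on either side of the pair N7 and N4, so the two nitrogens leave the ring as one unit. That unit is the second product, dinitrogen, in which N4-N7 is drawn as a triple bond. The remaining ring atoms make up an open chain of C2, N3 and N5, with the methyl group on C2 and the biaryl group on N5. In this chain C2-N3 is drawn as a triple bond, N3 bears a formal positive charge and N5 bears a formal negative charge. The geometries come from B3LYP-D3(BJ)/def2-SVP; the barriers, electronic energies in the gas phase, count from the reactant at its lowest located minimum. The barrier of this step: 38.8 kcal/mol at B3LYP/def2-SVP; 39.0 kcal/mol at B3LYP-D3(BJ)/def2-SVP; the move, +0.2 kcal/mol. The 171 steps of its class computed alike show -0.1 kcal/mol in the median for that change, eight of ten between -0.6 kcal/mol and +0.2 kcal/mol: this step lies at the upper edge of that span. The class's median move, -0.1 kcal/mol, is small: what counts on a next step of this class computed alike is the allowance: the barrier at B3LYP/def2-SVP with the median added came within 0.5 kcal/mol of the barrier at B3LYP-D3(BJ)/def2-SVP in eight of ten or more of these steps. For this step too the sum came within the allowance: 38.7 kcal/mol, 0.3 kcal/mol from its barrier at B3LYP-D3(BJ)/def2-SVP; with nothing added the two barriers lie 0.2 kcal/mol apart; this step is itself among the 171 steps counted.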